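In `F[C:1](=[CH2:5])[CH2:3][CH2:9][C:6](Cl)=[CH2:2]>>F[C:1]([CH2:5][CH2:2][C:6](Cl)=[CH2:9])=[CH2:3]` one bond has to be made and one broken: C5-C2 forms and C3-C9 breaks. Reading the labels on the left, C1 carries the fluorine and is double-bonded to C5, C6 carries the chlorine and is double-bonded to C2, and C3 and C9 are the two methylene groups between them. On the right, C1-C3 rises to a double bond and C9-C6 rises to a double bond, while C5-C1 drops to a single bond and C6-C2 drops to a single bond. The halogens stay where they were. As drawn, from left to right, this step is a Cope rearrangement. The molecules on the two sides of this step are the same, though atoms have changed places: the step is degenerate.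

Where the structures come from: the saddle point and the minima on both sides were optimised at B3LYP-D3(BJ)/def2-SVP, and every other level in these notes is a single point on those geometries. At the saddle point the reacting atoms form a ring of six atoms, and its shape is a boat: those six lie roughly as in the boat form of cyclohexane, not as in its chair form.

Open questions for me. How high is the barrier at the geometry's own level? What does each other level give, and how far is each from that first number? What reaction energy does each level give?

Here the level is B3LYP-D3(BJ)/def2-SVP in the gas phase, energies are told in electronic energy and a barrier is measured from the reactant at its lowest located minimum, save where something else is named. The climb to the saddle point comes out as a barrier of 40.3 kcal/mol at B3LYP-D3(BJ)/def2-SVP in the gas phase, in electronic energy, above the reactant at its lowest located minimum. For the whole step the calculation has a 0.0 kcal/mol reaction energy at B3LYP-D3(BJ)/def2-SVP in the gas phase, in electronic energy, between the reactant and the product, each at its lowest located minimum.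

Next name to check is B3LYP/6-31G(d). Its single point on the saddle point yields a barrier of 42.5 kcal/mol at B3LYP/6-31G(d)//B3LYP-D3(BJ)/def2-SVP in the gas phase, in electronic energy, above the reactant at its lowest located minimum. Across the whole step it yields a 0.0 kcal/mol reaction energy at B3LYP/6-31G(d)//B3LYP-D3(BJ)/def2-SVP in the gas phase, in electronic energy, between the reactant and the product, each at its lowest located minimum. Set against B3LYP-D3(BJ)/def2-SVP, B3LYP/6-31G(d)//B3LYP-D3(BJ)/def2-SVP raises the barrier, counted from the reactant at its lowest located minimum, by 2.2 kcal/mol; both barriers are in electronic energy in the gas phase.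

On to another functional, starting with PBE0-D3(BJ)/def2-SVP. Here the climb is a barrier of 42.7 kcal/mol at PBE0-D3(BJ)/def2-SVP//B3LYP-D3(BJ)/def2-SVP in the gas phase, in electronic energy, above the reactant at its lowest located minimum. Reactant against product comes to a 0.0 kcal/mol reaction energy at PBE0-D3(BJ)/def2-SVP//B3LYP-D3(BJ)/def2-SVP in the gas phase, in electronic energy, between the reactant and the product, each at its lowest located minimum. Set against B3LYP-D3(BJ)/def2-SVP, PBE0-D3(BJ)/def2-SVP//B3LYP-D3(BJ)/def2-SVP raises the barrier, counted from the reactant at its lowest located minimum, by 2.4 kcal/mol; both barriers are in electronic energy in the gas phase.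

Now that functional with another basis set, PBE0-D3(BJ)/def2-TZVP. The computed climb is a barrier of 41.7 kcal/mol at PBE0-D3(BJ)/def2-TZVP//B3LYP-D3(BJ)/def2-SVP in the gas phase, in electronic energy, above the reactant at its lowest located minimum. For the two ends I note a 0.0 kcal/mol reaction energy at PBE0-D3(BJ)/def2-TZVP//B3LYP-D3(BJ)/def2-SVP in the gas phase, in electronic energy, between the reactant and the product, each at its lowest located minimum. Set against B3LYP-D3(BJ)/def2-SVP, PBE0-D3(BJ)/def2-TZVP//B3LYP-D3(BJ)/def2-SVP raises the barrier, counted from the reactant at its lowest located minimum, by 1.4 kcal/mol; both barriers are in electronic energy in the gas phase.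

Remaining on my list is a third functional, ωB97X-D/def2-TZVP. The saddle point there stands at a barrier of 46.6 kcal/mol at ωB97X-D/def2-TZVP//B3LYP-D3(BJ)/def2-SVP in the gas phase, in electronic energy, above the reactant at its lowest located minimum. The step as a whole has a 0.0 kcal/mol reaction energy at ωB97X-D/def2-TZVP//B3LYP-D3(BJ)/def2-SVP in the gas phase, in electronic energy, between the reactant and the product, each at its lowest located minimum. Set against B3LYP-D3(BJ)/def2-SVP, ωB97X-D/def2-TZVP//B3LYP-D3(BJ)/def2-SVP raises the barrier, counted from the reactant at its lowest located minimum, by 6.3 kcal/mol; both barriers are in electronic energy in the gas phase.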